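As drawn in `Cl[C:8]1=[CH:4][C@H:6](c2ccccc2)[N:1]=[N:2][CH2:9]1>>Cl[C:8](/[CH:4]=[CH:6]\c1ccccc1)=[CH2:9].[N:1]#[N:2]`, a phenyl group and a hydrogen stand on C6, the ring carbon bonded to N1, while C9, the ring carbon bonded to N2, is a methylene carbon. The chlorine stands on C8, the neighbour of C9, and C8 carries a double bond to C4, the neighbour of C6, which bears a single hydrogen. The reactant is a six-membered ring of C8, C4, C6, N1, N2 and C9, in which the two nitrogens are joined by a double bond and lie between C6 and C9; C6 is its one stereogenic carbon. The ring opens at two places: C6-N1 breaks and C9-N2 breaks, and the two nitrogens leave as dinitrogen, with N2-N1 now a triple bond. Among the four carbons that remain, C4-C8 drops to a single bond, C6-C4 rises to a double bond, drawn in the (Z) form, and C8-C9 rises to a double bond, which makes C9 a terminal methylene end of the new diene.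

As drawn, this reaction is a retro-Diels-Alder loss of dinitrogen from a 3,6-dihydropyridazine to a diene; a card (the numbers of one class's reactions, counted together) of that class is counted over 48 such reactions that we have computed ourselves; without exception they start from a 3,6-dihydropyridazine with groups beside nitrogen and on the double bond; for each the path counted is the one that forms the new stereogenic double bond in the (Z) form. The setting: electronic energy, ωB97M-V/def2-TZVP//B3LYP-D3(BJ)/def2-SVP, the gas phase; a barrier is measured from the minimum at the reactant end of the path. With 14.0 kcal/mol as their median, eight of ten of the card's barriers fall between 11.0 kcal/mol and 16.7 kcal/mol. Estimating each member by the median of all the others gives a mean absolute error of 2.1 kcal/mol, and 40% of the members come out within two kcal/mol. Left out in its turn, this reaction is given 14.0 kcal/mol. 13.7 kcal/mol is the barrier from this reaction's own calculation. Held against the range that eight in ten of the card's barriers fill, this barrier lies inside it. 0.3 kcal/mol too high: so the estimate came out, a miss smaller than the card's mean error of 2.1 kcal/mol. The card tells the two breaking bonds by their length: in each of its reactions the shorter one and the longer one; at the saddle point, for the shorter breaking bond (C9-N2 here) the card's middle eight tenths run from 1.71 Å to 1.84 Å, the card's estimate is 1.80 Å, the calculated length 1.72 Å; for the longer breaking bond (C6-N1 here) the card's middle eight tenths run from 1.85 Å to 1.97 Å, the card's estimate is 1.88 Å, the calculated length 1.95 Å.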